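`CCC[C:8]#[N+:6][S-:4].c1cc([C:9]#[CH:5])ccn1`

The bonds we have to make are C8-C9 and S4-C5, and we write them into the reaction as drawn, `CCC[C:8]#[N+:6][S-:4].c1cc([C:9]#[CH:5])ccn1>>CCC[c:8]1[n:6][s:4][cH:5][c:9]1-c1ccncc1`. As drawn, from left to right, this step is a 1,3-dipolar cycloaddition of a nitrile sulfide to an alkyne.

Let us stand at the board and read the left side atom by atom. In the nitrile sulfide a propyl chain stands on C8, C8 is triple-bonded to N6, and N6 is joined to S4. The formal charges are drawn as plus on N6 and minus on S4. In the alkyne a pyridine ring stands on C9, C9 is triple-bonded to C5, and C5 carries the terminal hydrogen. The ring nitrogen of the pyridine stands opposite the carbon joined to C9, and it takes no part in the drawn change.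

On the right side the drawing holds a new ring of five atoms: one sulfur, one nitrogen and three carbons. Its atoms run S4, N6, C8, C9, C5 and back to S4. On the right, C8 has as neighbours N6, C9 and the propyl chain, and C9 has C8, C5 and the pyridine ring. C5 keeps its hydrogen. No atom leaves, and no bond breaks outright: C8-N6 and C9-C5 are drawn triple on the left and stand as ring bonds on the right. So the two ends of the nitrile sulfide, C8 and S4, end up on the two ends of the alkyne, C9 and C5.

To follow this along the path, we agree on our terms. The level is B3LYP-D3(BJ)/def2-SVP in the gas phase and the energies are given in electronic energy, unless something else is named; a barrier is counted from the complex of the two partners. And by bond order is meant the Wiberg bond order in the IAO basis.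

We now keep our eyes on the pairs C8, C9 and S4, C5, and at 24% of the stretch of the path in which the bonds change the electronic energy at B3LYP-D3(BJ)/def2-SVP in the gas phase is 12.4 kcal/mol above the complex of the two partners, with C8-C9 at 2.48 Å (bond order 0.15), S4-C5 at 2.56 Å (0.27).

Where on this stretch does the transition state lie? The transition state lies at 29% of the stretch of the path in which the bonds change. Judged by how far the bond changes have come, the transition state is early.

How high is the saddle point? The climb comes out as a barrier of 12.7 kcal/mol in electronic energy above the complex of the two partners at B3LYP-D3(BJ)/def2-SVP in the gas phase. Beside it stands a barrier of 15.0 kcal/mol in electronic energy above the complex of the two partners at ωB97M-V/def2-TZVP//B3LYP-D3(BJ)/def2-SVP in the gas phase. The path runs in one stage.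

Now we turn to the other side of the saddle point and look at the same four atoms, C8, C9, S4 and C5. Here at 98% of the stretch of the path in which the bonds change the electronic energy at B3LYP-D3(BJ)/def2-SVP in the gas phase is 55.5 kcal/mol below the complex of the two partners, with C8-C9 at 1.49 Å (bond order 1.14), S4-C5 at 1.87 Å (1.12).

At 98% of that stretch the path is not yet at its end: the energy there lies 14.7 kcal/mol above the minimum at the product end of the path. The calculation gives a -70.2 kcal/mol reaction energy in electronic energy between the minima at the two ends of the path at B3LYP-D3(BJ)/def2-SVP in the gas phase. On the same geometries the more reliable ωB97M-V/def2-TZVP gives this step a reaction energy of -78.2 kcal/mol.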